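Take the structures as drawn: `C[S@:2](=[O:3])[CH2:1]/[CH:5]=[CH:8]/c1cc(F)cc(F)c1>>C[S:2][O:3][C@H:8](c1cc(F)cc(F)c1)[CH:5]=[CH2:1]`. S2 carries a methyl group and O3, and it is bonded to the methylene carbon C1. C1 is attached to C5, and C5 is double-bonded to C8. C8 bears a phenyl ring with two fluorine atoms. As drawn, from left to right, this step is a [2,3]-sigmatropic rearrangement of an allylic sulfoxide or selenoxide (the Mislow-Evans type). What does the drawing demand? C8-O3 forms and C1-S2 breaks. C5-C1 rises to a double bond, C8-C5 drops to a single bond, and S2-O3 drops to a single bond. At the transition state the reacting atoms form a ring of five atoms.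

What can be said from the structures alone about height and direction? The forecaster reasoned that bond breaking and bond forming would run together in one cyclic transition state. It argued that little charge separation should keep the barrier from being high. It thought that the ring at C8 should ease the climb slightly. The forecaster expected the step to run uphill. It reasoned that a sulfinyl group should be intrinsically more stable than a sulfenate ester. It argued that the alkene would lose its conjugation with the ring, and that the fluorine atoms could offset this only weakly.

A number needs its terms fixed: energies are given in electronic energy at ωB97M-V/def2-TZVP//B3LYP-D3(BJ)/def2-SVP in the gas phase, unless something else is named, and a barrier is counted from the reactant at its lowest located minimum. How high is the saddle point? The calculation gives a barrier in electronic energy above the reactant at its lowest located minimum at ωB97M-V/def2-TZVP//B3LYP-D3(BJ)/def2-SVP in the gas phase that comes to 25.3 kcal/mol. The blind forecast of 23.0 kcal/mol for the barrier in electronic energy above the reactant at its lowest located minimum at ωB97M-V/def2-TZVP//B3LYP-D3(BJ)/def2-SVP in the gas phase lies 2.3 kcal/mol under the calculated value.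

Is the bare electronic figure the quantity that a rate needs? The first correction brings a barrier in electronic energy with zero-point energy above the reactant at its lowest located minimum at ωB97M-V/def2-TZVP//B3LYP-D3(BJ)/def2-SVP in the gas phase that comes to 24.3 kcal/mol. For the enthalpy, the step shows a barrier in enthalpy above the reactant at its lowest located minimum at ωB97M-V/def2-TZVP//B3LYP-D3(BJ)/def2-SVP in the gas phase that comes to 24.0 kcal/mol. The free energy of activation is the difference in Gibbs energy between the saddle point and the reactant, the quantity that enters a rate expression. The harmonic treatment brings a barrier in free energy (harmonic, 1 atm) above the reactant at its lowest located minimum at ωB97M-V/def2-TZVP//B3LYP-D3(BJ)/def2-SVP in the gas phase that comes to 24.1 kcal/mol. Does the handling of the low modes matter? The answer is a barrier in free energy (low modes after Grimme, 1 atm) above the reactant at its lowest located minimum at ωB97M-V/def2-TZVP//B3LYP-D3(BJ)/def2-SVP in the gas phase that comes to 24.3 kcal/mol. And the standard state? The harmonic case shows a barrier in free energy (harmonic, 1 M) above the reactant at its lowest located minimum at ωB97M-V/def2-TZVP//B3LYP-D3(BJ)/def2-SVP in the gas phase that comes to 24.1 kcal/mol, and the low-mode case shows a barrier in free energy (low modes after Grimme, 1 M) above the reactant at its lowest located minimum at ωB97M-V/def2-TZVP//B3LYP-D3(BJ)/def2-SVP in the gas phase that comes to 24.3 kcal/mol. What happens at the level of the optimisation itself? Going from electronic energy to electronic energy with zero-point energy at B3LYP-D3(BJ)/def2-SVP in the gas phase moves the barrier, counted from the reactant at its lowest located minimum, by 1.0 kcal/mol, which counts as about the same. Going from electronic energy to enthalpy at B3LYP-D3(BJ)/def2-SVP in the gas phase lowers the barrier, counted from the reactant at its lowest located minimum, by 1.3 kcal/mol. Going from electronic energy to free energy (harmonic, 1 atm) at B3LYP-D3(BJ)/def2-SVP in the gas phase lowers the barrier, counted from the reactant at its lowest located minimum, by 1.2 kcal/mol.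

One more thing has to be checked: the method applied to the same geometries. The barrier in electronic energy above the reactant at its lowest located minimum in the gas phase, always with the saddle point and the minima on both sides as optimised at B3LYP-D3(BJ)/def2-SVP, comes to 12.3 kcal/mol at B3LYP-D3(BJ)/def2-SVP, 15.3 kcal/mol at B3LYP/6-31G(d), 14.2 kcal/mol at B3LYP-D3(BJ)/6-31G(d), 16.2 kcal/mol at PBE0-D3(BJ)/def2-SVP and 25.3 kcal/mol at ωB97M-V/def2-TZVP. Taken one at a time, going from B3LYP-D3(BJ)/def2-SVP to B3LYP/6-31G(d)//B3LYP-D3(BJ)/def2-SVP, in electronic energy in the gas phase, raises the barrier, counted from the reactant at its lowest located minimum, by 3.0 kcal/mol. Next, going from B3LYP-D3(BJ)/def2-SVP to B3LYP-D3(BJ)/6-31G(d)//B3LYP-D3(BJ)/def2-SVP, in electronic energy in the gas phase, raises the barrier, counted from the reactant at its lowest located minimum, by 1.9 kcal/mol. Finally, going from B3LYP-D3(BJ)/def2-SVP to PBE0-D3(BJ)/def2-SVP//B3LYP-D3(BJ)/def2-SVP, in electronic energy in the gas phase, raises the barrier, counted from the reactant at its lowest located minimum, by 3.9 kcal/mol.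

Where does the step lead? The minima show a reaction energy of 2.9 kcal/mol in electronic energy between the minima at the two ends of the path at ωB97M-V/def2-TZVP//B3LYP-D3(BJ)/def2-SVP in the gas phase. The same path has a reaction energy of -5.3 kcal/mol in electronic energy between the minima at the two ends of the path at B3LYP-D3(BJ)/def2-SVP in the gas phase. The two sides give a reaction energy of 2.8 kcal/mol in electronic energy between the separate, relaxed molecules of the two sides at ωB97M-V/def2-TZVP//B3LYP-D3(BJ)/def2-SVP in the gas phase. The blind forecast of 9.0 kcal/mol for the reaction energy in electronic energy between the separate, relaxed molecules of the two sides at ωB97M-V/def2-TZVP//B3LYP-D3(BJ)/def2-SVP in the gas phase lies 6.2 kcal/mol over the calculated value.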